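`[CH2:8]=[S+:3][O-:7].COC(=O)[CH:9]=[CH2:6]`

Two new bonds to make: C8-C6 and O7-C9. No drawn bond has to be cut. C8-S3 drops to a single bond, and C6-C9 drops to a single bond.

Now the partners. One is `[CH2:8]=[S+:3][O-:7]`. C8 is a methylene end, double-bonded to S3. S3 carries the positive charge and is also bonded to O7, which carries the negative charge. The other is `COC(=O)[CH:9]=[CH2:6]`. C6 is the methylene end of the alkene, C9 is its inner carbon, and C9 bears the methyl ester group.

I join them up. C8 goes to C6. O7 goes to C9. S3 stays bonded to both C8 and O7. So a ring closes through O7, S3, C8, C6 and C9: five atoms, as drawn in `COC(=O)[C@H:9]1[CH2:6][CH2:8][S:3][O:7]1`. The ester group stays on C9, which keeps one hydrogen. C8 and C6 are both methylene carbons in the ring. The formal charges on S3 and O7 are gone.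

The transition state I follow is the exo one, with the ester carbonyl group s-cis to the reacting C6-C9 double bond.

What is open? Where does the transition state lie on the path? How high is the barrier? Do the two new bonds change together, or one after the other?

I need a common footing for the numbers. What follows is electronic energy at B3LYP-D3(BJ)/def2-SVP in the gas phase wherever nothing else is named, with each barrier counted from the complex of the two partners. Bond orders are Wiberg bond orders in the IAO basis.

I start close to the reactant end. What I look at is the distance and bond order of each new bond, C8-C6 and O7-C9. In the calculation, at 2% of the stretch of the path in which the bonds change the electronic energy at B3LYP-D3(BJ)/def2-SVP in the gas phase is 5.7 kcal/mol above the complex of the two partners, with C8-C6 at 2.68 Å (bond order 0.07), O7-C9 at 2.63 Å (0.05).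

Next I look for the top of the climb. On this path, the transition state comes at 39% of the stretch of the path in which the bonds change. Judged by how far the bond changes have come, the transition state is early.

How high is that top? The climb comes out as a barrier of 14.6 kcal/mol in electronic energy above the complex of the two partners at B3LYP-D3(BJ)/def2-SVP in the gas phase. Beside it stands a barrier of 22.8 kcal/mol in electronic energy above the complex of the two partners at ωB97M-V/def2-TZVP//B3LYP-D3(BJ)/def2-SVP in the gas phase.

I move on toward the product end and look at the same two new bonds again. There, at 50% of the stretch of the path in which the bonds change the electronic energy at B3LYP-D3(BJ)/def2-SVP in the gas phase is 12.1 kcal/mol above the complex of the two partners, with C8-C6 at 1.88 Å (bond order 0.68), O7-C9 at 2.30 Å (0.37).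

One question is left, the sequence of the two new bonds. Along the path the bonds change in one stage. Along the path C8-C6 changes before O7-C9.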